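Notes to self, structures before anything else. The step as drawn: `O=[C:7]1[CH:5]=[C:6](C2CCCC2)[CH2:3]1>>O=[C:7]=[CH:5][C:6](C1CCCC1)=[CH2:3]`. The ring in the reactant has four carbon atoms and one exocyclic oxygen. C7 is the carbonyl carbon, and it is bonded to C5 on one side and to C3 on the other. C5 carries one hydrogen and is double-bonded to C6. C6 carries the cyclopentyl group, the only substituent on the ring apart from the carbonyl oxygen. C3 is a methylene group that closes the ring between C6 and C7. Reading across to the right-hand side, C7-C3 breaks, and that is the one bond drawn as lost. C7-C5 rises to a double bond, C6-C3 rises to a double bond, and C5-C6 drops to a single bond. The cyclopentyl group stays on C6, and the carbonyl oxygen stays on C7. C3 ends up as a terminal methylene end.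

As drawn, from left to right, this step is an electrocyclic ring opening of a cyclobutenone to a vinylketene.

Open questions for this one saddle point. How high does it lie above the ring? Which sign does the reaction energy take, and does that sign stay the same from level to level? How far apart are the barrier numbers on the same structures?

The saddle point and the minima on both sides were optimised at B3LYP-D3(BJ)/def2-SVP, and every other level here is a single point on those geometries. Read every energy as electronic energy at B3LYP-D3(BJ)/def2-SVP in the gas phase unless the sentence names something else, and every barrier as measured from the reactant at its lowest located minimum. For the saddle point the calculation gives a barrier of 25.8 kcal/mol in electronic energy above the reactant at its lowest located minimum at B3LYP-D3(BJ)/def2-SVP in the gas phase. Across the whole step it finds a reaction energy in electronic energy between the reactant and the product, each at its lowest located minimum at B3LYP-D3(BJ)/def2-SVP in the gas phase that comes to -2.3 kcal/mol.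

Start with the dispersion term off and the basis set unchanged. On those geometries the calculation arrives at a barrier of 26.7 kcal/mol in electronic energy above the reactant at its lowest located minimum at B3LYP/def2-SVP//B3LYP-D3(BJ)/def2-SVP in the gas phase. Alongside it stands a reaction energy in electronic energy between the reactant and the product, each at its lowest located minimum at B3LYP/def2-SVP//B3LYP-D3(BJ)/def2-SVP in the gas phase that comes to -0.2 kcal/mol. At B3LYP-D3(BJ)/def2-SVP, in electronic energy, the D3(BJ) dispersion term moves the barrier, counted from the reactant at its lowest located minimum, by 0.9 kcal/mol, which counts as about the same.

Now the other basis set, with the dispersion term still off. Here the computed values are a barrier of 27.3 kcal/mol in electronic energy above the reactant at its lowest located minimum at B3LYP/6-31G(d)//B3LYP-D3(BJ)/def2-SVP in the gas phase and a reaction energy in electronic energy between the reactant and the product, each at its lowest located minimum at B3LYP/6-31G(d)//B3LYP-D3(BJ)/def2-SVP in the gas phase that comes to 1.3 kcal/mol. From B3LYP-D3(BJ)/def2-SVP to B3LYP/6-31G(d)//B3LYP-D3(BJ)/def2-SVP the barrier, counted from the reactant at its lowest located minimum, rises by 1.5 kcal/mol; both barriers are in electronic energy in the gas phase.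

Then a change of functional, with the first basis set again. On the same geometries there is a barrier of 28.8 kcal/mol in electronic energy above the reactant at its lowest located minimum at PBE0-D3(BJ)/def2-SVP//B3LYP-D3(BJ)/def2-SVP in the gas phase, next to a reaction energy in electronic energy between the reactant and the product, each at its lowest located minimum at PBE0-D3(BJ)/def2-SVP//B3LYP-D3(BJ)/def2-SVP in the gas phase that comes to 2.8 kcal/mol. From B3LYP-D3(BJ)/def2-SVP to PBE0-D3(BJ)/def2-SVP//B3LYP-D3(BJ)/def2-SVP the barrier, counted from the reactant at its lowest located minimum, rises by 3.0 kcal/mol; both barriers are in electronic energy in the gas phase.

One level remains. On those geometries the result is a barrier of 30.7 kcal/mol in electronic energy above the reactant at its lowest located minimum at ωB97X-D/def2-SVP//B3LYP-D3(BJ)/def2-SVP in the gas phase, next to a reaction energy in electronic energy between the reactant and the product, each at its lowest located minimum at ωB97X-D/def2-SVP//B3LYP-D3(BJ)/def2-SVP in the gas phase that comes to 2.9 kcal/mol. From B3LYP-D3(BJ)/def2-SVP to ωB97X-D/def2-SVP//B3LYP-D3(BJ)/def2-SVP the barrier, counted from the reactant at its lowest located minimum, rises by 4.9 kcal/mol; both barriers are in electronic energy in the gas phase.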